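`COc1ccc([N:3]=[N+:6]=[N-:8])cc1.C[C:1]1=[CH:4]C1`

What barrier does this step have at two levels of theory on one set of geometries, where does it stand among the steps of its class, and what allowance does that leave for a next step of the class?

N3 of the azide `COc1ccc(N=[N+]=[N-])cc1` carries a benzene ring with a methoxy group para to it, C1 of the cyclopropene `C[C:1]1=[CH:4]C1` carries a methyl group, and C4, the other carbon of the ring double bond, carries one hydrogen. The reaction as drawn is `COc1ccc([N:3]=[N+:6]=[N-:8])cc1.C[C:1]1=[CH:4]C1>>COc1ccc([N:3]2[N:6]=[N:8][C@H:4]3C[C@@:1]23C)cc1`. The step drawn here, read from left to right, is a 1,3-dipolar cycloaddition of an azide to an alkene.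

The azide is a chain of three nitrogens: N3 is the end bound to the aryl carbon, N6 is the middle atom with a formal positive charge, and N8 is the free end with a formal negative charge. N3-N6 and N6-N8 are both drawn as double bonds. The alkene is a ring of three carbons, C1, C4 and a methylene carbon joined to both, and C1-C4 is its double bond.

Two bonds form. N3-C1 joins the nitrogen bearing the aryl group to the carbon bearing the methyl group, and N8-C4 joins the free end of the azide to the carbon bearing the hydrogen. N3-N6 drops to a single bond, and C1-C4 drops to a single bond. N6-N8 is drawn double on both sides of the arrow, and the formal charges on N6 and N8 are gone from the drawing.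

New in `COc1ccc([N:3]2[N:6]=[N:8][C@H:4]3C[C@:1]32C)cc1` is a ring of five atoms, N3, N6, N8, C4 and C1, which shares C1-C4 with the ring of three carbons. N3 now bears the aryl group, N6 and C1. C1 bears the methyl group, the methylene carbon, C4 and N3. C4 bears its hydrogen, the methylene carbon, C1 and N8. N8 bears N6 and C4.

Both barriers are electronic energies in the gas phase, counted from the separated molecules, on geometries from B3LYP-D3(BJ)/def2-SVP. At B3LYP-D3(BJ)/def2-SVP this step's barrier is 9.1 kcal/mol, at ωB97M-V/def2-TZVP 14.4 kcal/mol: a move by +5.3 kcal/mol. Of its class 443 steps are computed alike: for them that move has a median of +6.3 kcal/mol, and eight of ten lie between +5.4 kcal/mol and +7.2 kcal/mol: this step lies under the lower end of that span. The barrier at B3LYP-D3(BJ)/def2-SVP with the class's median added came within 0.9 kcal/mol of the barrier at ωB97M-V/def2-TZVP in eight of ten or more of these steps: allow for as much on a next step of the class. This step's own sum, 15.4 kcal/mol, misses its barrier at ωB97M-V/def2-TZVP by 1.0 kcal/mol: more than the allowance.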